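`CO[C@H:3](C)/[CH:4]=[CH:8]\[CH:2]=[CH2:9]>>CO/[C:3](C)=[CH:4]\[CH:8]=[CH:2]/[CH3:9]`

`C[C@H:3](c1ccccc1)/[CH:4]=[CH:8]\[CH:2]=[CH2:9]>>C/[C:3](c1ccccc1)=[CH:4]/[CH:8]=[CH:2]\[CH3:9]`

Taken from left to right as drawn, each of the two reactions is a [1,5]-sigmatropic hydrogen shift.

The methoxy member and the phenyl member share one chain of five carbons, running C3, C4, C8, C2, C9, with a methyl group on C3. Each reaction has one molecule on either side of the arrow. On the left-hand side stands a diene with a methylene end at C9 and a saturated carbon, C3, at the other end of the chain, carrying H3. On the right-hand side stands an isomeric diene that ends in a methyl group at C9, and that methyl group holds H3. The bond changes are the same for both members. H3-C9 forms and H3-C3 breaks. C3-C4 rises to a double bond, C8-C2 rises to a double bond, C4-C8 drops to a single bond and C2-C9 drops to a single bond. The one group that is changed sits on C3, an atom whose bonds change, on both sides. The methoxy member has a methoxy group there, bound through its oxygen. The phenyl member has a phenyl ring there, bound through a ring carbon. On the left-hand side this group shares C3 with H3; on the right-hand side it stands on the C3-C4 double bond.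

Reaction energies are ranked with their signs, the more negative being the lower, and not ranked at 1.0 kcal/mol or less apart; the level B3LYP-D3(BJ)/def2-SVP and electronic energy are common to the four reaction energies; in the solvent model no structure is relaxed again: reactants and products stand as optimised in the gas phase; for both members the reaction energy is taken between the reactant and the product, each at its lowest located minimum, right-hand side less left-hand side.

In the gas phase, -6.6 kcal/mol is computed as the reaction energy of the methoxy member, -6.7 kcal/mol as that of the phenyl member; the two differ by 0.1 kcal/mol: too close to call.

The methoxy member has a reaction energy of -7.7 kcal/mol in a conductor-like polarizable continuum model of acetonitrile, the phenyl member one of -6.4 kcal/mol: the methoxy member is lower in reaction energy by 1.3 kcal/mol.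

The phenyl member's reaction energy less the methoxy member's equals the energy of an exchange on paper, in which the phenyl member's reaction runs forwards and the methoxy member's backwards.

On going from the gas phase to the conductor-like model of acetonitrile the reaction energy of the methoxy member shifts by -1.1 kcal/mol, the one of the phenyl member by +0.3 kcal/mol; that takes the difference from -0.1 kcal/mol to +1.3 kcal/mol: a change of 1.4 kcal/mol.

In this class, where 146 pairs of 105 reactions are counted, by size, reaction energies shift by 0.4 kcal/mol in the median and differences change by 0.3 kcal/mol; eight in ten differences change by no more than 0.7 kcal/mol; 81 pairs can be ranked in the gas phase, and in the conductor-like model of acetonitrile the ranking is unchanged in 62, reversed in none and lost, as too close, in 19; the pairs counted for the class include this pair.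

If a further pair from the class is to be judged, no correction is applied: the difference in the gas phase is taken over in the conductor-like model of acetonitrile, and eight times out of ten that misses by 0.7 kcal/mol or less; of the 81 ranked pairs the ranking survives in 62; for a single reaction energy the median shift is 0.4 kcal/mol: above a difference's 0.3 kcal/mol, yet under twice that; whether the continuum model is right in itself, these counts do not say.

For this pair the rule is off by 1.4 kcal/mol, a miss outside the 0.7 kcal/mol that covers eight pairs in ten; in the gas phase no lower member can be named, while in the conductor-like model of acetonitrile the methoxy member lies lower.

How often such an estimate holds was counted on some computed cases of the class; for further cases it may hold less often.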